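Student: What happens to this cyclopropane acyl azide when it gives off nitrogen, and how high is the barrier for that step?

Tutor: Let us begin with the groups around the reacting atoms, as they stand in `COC(OC)[C:6]1([C:4](=O)[N:8]=[N+:2]=[N-:7])CC1>>COC(OC)[C:6]1([N:8]=[C:4]=O)CC1.[N:2]#[N:7]`. The left-hand molecule holds a three-membered ring of carbon atoms. One ring carbon, C6, bears no hydrogen: beside its two ring methylene neighbours it carries a carbon with two methoxy groups and the carbonyl carbon C4. C4 holds its oxygen by a double bond and has two single bonds, one to C6 and one to N8. N8 opens a chain of three nitrogens, N8, N2 and N7, drawn with double bonds, with a formal plus on N2 and a formal minus on N7. So the azide group hangs on the carbonyl carbon, and the carbonyl carbon hangs on the ring.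

Now read the right-hand side. N2 and N7 have left as a neutral molecule of dinitrogen, joined by a triple bond. N8 stays behind and stands between C4 and C6: the ring carbon is now bonded to nitrogen, and C4 holds double bonds to N8 and to its oxygen. That is an isocyanate group on the ring.

Reading the bonds off the two sides, one bond forms and two break. C6-N8 forms. C6-C4 breaks, and N8-N2 breaks. C4-N8 rises to a double bond, and N2-N7 ends up as the triple bond of dinitrogen. So C6 changes its neighbour from C4 to N8, taking the ring and the methoxy-bearing carbon with it, and N2 and N7 depart. The ring and both methoxy groups appear unchanged on the right-hand side. All these changes belong to one step, and the height of its saddle point is the question that remains.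

Energies are electronic, at B3LYP-D3(BJ)/def2-SVP; the barrier is counted from the minimum at the reactant end of the path; each number in a solvent rests on single points at the gas-phase geometries and is set against the gas phase; 0.5 kcal/mol or less counts as about the same. The calculation finds a barrier of 38.0 kcal/mol in the gas phase for this step. For acetonitrile, the conductor-like model lowers the barrier by 1.0 kcal/mol; SMD lowers it by 0.5 kcal/mol: the second counts as about the same as in the gas phase. For toluene, the conductor-like model lowers the barrier by 0.5 kcal/mol; SMD lowers it by 0.1 kcal/mol: both count as about the same as in the gas phase. Acetonitrile and toluene leave the barrier about where the other does, 0.5 kcal/mol apart, both in the conductor-like model. Charges are IAO charges. The labelled atoms are the ring carbon C6, the carbonyl carbon C4 and the three azide nitrogens N8, N2 and N7, and at them C6-N8 forms, C6-C4 and N8-N2 break, C4-N8 rises to a double bond and N2-N7 becomes a triple bond. Signs aside, the labelled atoms bear 0.40 e less charge at the transition state than at the reactant end of the path. Of every 100 steps computed alike whose labelled atoms bear over 0.10 e less charge, signs aside, at the transition state, acetonitrile in the conductor-like model lowers the barrier in 31, leaves it about the same in 36 and raises it in 33: this step is one of the 31 with the lower barrier; in SMD acetonitrile leaves this step's barrier about the same. On the same geometries the more reliable ωB97M-V/def2-TZVP gives this step a gas-phase barrier of 30.1 kcal/mol.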